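Let us put on the board what the forecaster could see, and what it could not. It had the two drawn structures, the reactant `C[C:6](N[O:9][C:8](=O)O)=[O:4]` and the product `C[C@:6]1([O:4][C:8](=O)O)N[O:9]1`, the list of bonds that change, and the level and medium. It had no number from any calculation.

We read the drawings ourselves. In the reactant C6 carries a methyl group, a double bond to O4 and a nitrogen; that nitrogen is bonded to O9, and O9 is bonded to C8, which bears a carbonyl oxygen and a hydroxyl group. In the product C6, the nitrogen and O9 make a three-membered ring, and C8 hangs on O4. Between the two pictures C6-O9 forms, C8-O4 forms and C8-O9 breaks. The reacting atoms C6, O4, C8 and O9 make a ring of four atoms at the transition state.

Now the forecast. The forecaster reasoned that the product should lie high above the reactant, since the conjugation of the amide would be given up. It also argued that a small ring would have to be built and that a carbon-oxygen double bond would be exchanged for two single bonds. From this the forecaster concluded that the transition state should already look much like the product, so it expected a late one. The forecaster pictured C8 held between O4 and O9, and it expected the forming bond to O4 to be fairly short. The breaking bond to O9 was expected to be somewhat longer than the forming one. For the barrier the forecaster reasoned from the same losses, and it expected them to make the climb costly.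

We turn to the geometry of the saddle point. The calculation gives 1.70 Å for C6-O9 and 1.77 Å for C8-O4 and 1.77 Å for C8-O9 at the transition state. On the two bonds at C8: C8-O4 at the transition state, 1.77 Å, and C8-O9, 1.77 Å, are about the same.

Lengths alone do not tell us how much bonding there is, and we need a convention for that: by bond order is meant the Wiberg bond order in the IAO basis, by charge the IAO charge, at B3LYP-D3(BJ)/def2-SVP on the data set's geometries. With it the calculation gives C6-O9 with a bond order of 0.49 at the transition state, C8-O4 with a bond order of 0.45 and C8-O9 with a bond order of 0.45. The old carbonyl bond shows up as C6-O4 with a bond order of 1.32. On how much of the change is done: on average the three forming and breaking bonds stand at 50% of their change in bond order. The calculation also gives a synchronicity of 0.94 at the transition state.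

Now we need energies, and a convention again: unless something else is named, an energy here is an electronic energy at B3LYP-D3/TZVP in the gas phase, and a barrier is counted from the reactant as the data set optimised it on its own. The energies are the RGD1 data set's own, at B3LYP-D3/TZVP; the set assigned the saddle point to this reaction with a trained classifier and reports no path followed from it at a DFT level; bond orders and charges are ours, at B3LYP-D3(BJ)/def2-SVP on the data set's geometries. For the climb the calculation gives a barrier of 74.5 kcal/mol in electronic energy at B3LYP-D3/TZVP in the gas phase (above the reactant as the data set optimised it on its own). For the balance of the two sides it gives a reaction energy of 28.2 kcal/mol in electronic energy at B3LYP-D3/TZVP in the gas phase (between the molecules of the two sides, each as the data set optimised it on its own). For the way back it gives a reverse barrier of 46.3 kcal/mol in electronic energy at B3LYP-D3/TZVP in the gas phase (above the product as the data set optimised it on its own).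

Then we go through the guesses one at a time. On the forming bond at C8: the blind forecast of 1.85 Å for C8-O4 at the transition state came out 0.08 Å too long, which counts as a hit. On the breaking bond at C8: the forecast of 1.90 Å for C8-O9 came out 0.13 Å too long, which counts as a hit. On where the saddle point stands between the two sides: the blind forecast that the transition state would be late does not hold: this is a central transition state. On the height: the blind forecast of 48.0 kcal/mol for the barrier in electronic energy at B3LYP-D3/TZVP in the gas phase (above the reactant as the data set optimised it on its own) came out 26.5 kcal/mol too low.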